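What sits on and next to the reacting atoms can be read from the drawing: `[CH:5]#[N+:4][O-:7].C=CC(=O)OC[CH:6]=[CH2:9]>>C=CC(=O)OC[C@H:6]1[O:7][N:4]=[CH:5][CH2:9]1`. The step drawn here, read from left to right, is a 1,3-dipolar cycloaddition of a nitrile oxide to an alkene. One molecule is `[CH:5]#[N+:4][O-:7]`, and the only group on its carbon is one hydrogen. C5 is joined to N4 by a triple bond, N4 carries the formal positive charge, and O7, bonded to N4, carries the formal negative charge. The other molecule is `[CH2:9]=[CH:6]COC(=O)C=C`, an ester with a carbon-carbon double bond on each side. One of these double bonds lies on the acid side, right next to the carbonyl group. Its atoms carry no labels, and it passes into the product unchanged. The other lies on the alcohol side, and this is the one that reacts. There, C9 is a methylene end with two hydrogens. C6 bears one hydrogen and a methylene group, and that methylene carbon carries the ester oxygen, so one carbon separates C6 from the ester group. Two bonds form between the molecules. C5-C9 forms by joining the carbon of the nitrile oxide to the methylene end of the alkene. O7-C6 forms by joining the oxygen to the alkene carbon that bears the side chain. C5-N4 drops to a double bond, and C9-C6 drops to a single bond. What is new in the product, `C=CC(=O)OC[C@@H:6]1[CH2:9][CH:5]=[N:4][O:7]1`, is the ring of C6, O7, N4, C5 and C9, with formal charges gone from N4 and O7, and C6 now bears O7 and is drawn as a stereocentre.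

Both barriers count from the separated molecules, at B3LYP-D3(BJ)/def2-SVP in the gas phase, with geometries and harmonic frequencies of that level; in this class two molecules meet at the saddle point. Added here is the change in zero-point energy, the energy that a molecule's vibrations keep even at absolute zero. This reaction's barrier: 7.6 kcal/mol in electronic energy, 9.4 kcal/mol with zero-point energy; the correction is +1.8 kcal/mol. Over 1,460 counted reactions of the class: a median of +0.8 kcal/mol, +0.2 kcal/mol to +1.2 kcal/mol for four in five. Adding 0.8 kcal/mol to the electronic barrier of each of these reactions gave the one with zero-point energy to within 0.6 kcal/mol in at least four cases in five: the margin to keep. Here: 8.4 kcal/mol by the sum, 9.4 kcal/mol by the calculation: 1.0 kcal/mol apart, outside the margin.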